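`C[C:2](C)=[S+:4][O-:3].C[C:6]#[C:1]c1ccccc1`

Start with the drawing. The partner common to both reactions is `C[C:2](C)=[S+:4][O-:3]`: carbon C2 carries two methyl groups and is double-bonded to sulfur S4, and S4 carries oxygen O3. The alkyne has a methyl group on C6 and the varied group on C1: phenyl in `C[C:6]#[C:1]c1ccccc1`, tert-butyl in `C[C:6]#[C:1]C(C)(C)C`. Two bonds form, C2-C6 and O3-C1, and they close a ring of five atoms with S4 in it. C2-S4 drops to a single bond, and the triple bond C6-C1 ends up double. The one change therefore sits directly on C1, an atom that gains a bond.

The forecaster reasoned that a phenyl group in conjugation with the triple bond would improve the orbital match with the other partner and would spread out partial charge developing at C1. The forecaster expected that this would stabilise the transition state directly. A tert-butyl group should offer none of that help, and the forecaster thought that it would be pushed toward the sulfur-oxygen unit as the ring closes. The forecaster concluded that the phenyl member would have the lower barrier, and it guessed a size for the gap.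

What follows is electronic energy at ωB97M-V/def2-TZVP on geometries from B3LYP-D3(BJ)/def2-SVP in the gas phase wherever nothing else is named, with each barrier counted from the complex of the two partners. On the ordering of the two members, the blind forecast that the phenyl member would have the lower barrier does not hold: the barrier in electronic energy above the complex of the two partners at ωB97M-V/def2-TZVP//B3LYP-D3(BJ)/def2-SVP in the gas phase for the tert-butyl member, 30.3 kcal/mol, is lower than that for the phenyl member, 32.9 kcal/mol. The blind forecast of 3.0 kcal/mol for the gap by which the phenyl member would lie below the other, both barriers taken in electronic energy above the complex of the two partners at ωB97M-V/def2-TZVP//B3LYP-D3(BJ)/def2-SVP in the gas phase, came out 5.6 kcal/mol too large.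

Going from phenyl to tert-butyl on C1, the barrier in electronic energy above the complex of the two partners at ωB97M-V/def2-TZVP//B3LYP-D3(BJ)/def2-SVP in the gas phase of the tert-butyl member lies 2.6 kcal/mol below that of the phenyl member. The calculation also gives a barrier for the phenyl member of 26.1 kcal/mol in electronic energy above the complex of the two partners at B3LYP-D3(BJ)/def2-SVP in the gas phase. Beside it stands a barrier for the tert-butyl member of 23.2 kcal/mol in electronic energy above the complex of the two partners at B3LYP-D3(BJ)/def2-SVP in the gas phase.

Now the transition states, one bond at a time. The varied group stands on C1. The next bond to ask about is O3-C1. In the optimised structures, O3-C1 at the transition state of the phenyl member, 2.31 Å, is longer than that bond at the transition state of the tert-butyl member, 2.20 Å. Then C2-C6, between the dimethyl carbon C2 and the methyl-bearing C6: C2-C6 at the transition state of the phenyl member, 2.16 Å, is shorter than that bond at the transition state of the tert-butyl member, 2.25 Å.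

Length is one thing and progress along a bond another; by bond order is meant the Wiberg bond order in the IAO basis, at B3LYP-D3(BJ)/def2-SVP. At the transition state of the phenyl member, C2-C6 is further along than O3-C1. Side by side, the two members are about the same in the share of its change in bond order that C2-C6 has made and the share of its change in bond order that O3-C1 has made, all at the transition state. As for the place on the path, the transition state is early in both members.

Each path ends at the ring as drawn, `CC1=C(c2ccccc2)OSC1(C)C` for phenyl and `CC1=C(C(C)(C)C)OSC1(C)C` for tert-butyl. Between the two ends of the step, the reaction energy in electronic energy between the minima at the two ends of the path at ωB97M-V/def2-TZVP//B3LYP-D3(BJ)/def2-SVP in the gas phase for the phenyl member, -38.8 kcal/mol, is lower than that for the tert-butyl member, -37.3 kcal/mol.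

And the C2-C6 distance at the transition state: how does it go with the barrier in this pair?

In this pair the lower barrier in electronic energy above the complex of the two partners at ωB97M-V/def2-TZVP//B3LYP-D3(BJ)/def2-SVP in the gas phase goes with the longer C2-C6 distance at the transition state.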